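Notes on this one: the forecaster saw the drawn structures and the list of changing bonds, and none of the computed numbers. The reaction as drawn is `c1c(/C=C\c2cc(OC)c(OC)c(OC)c2)c[c:5](c(c1)C#N)[O-:9].[CH2:8]([Br:6])C=C>>O(C)c1cc(/C=C\c2c[c:5](c(C#N)cc2)[O:9][CH2:8]C=C)cc(c1OC)OC.[Br-:6]`. In kind, the step is an SN2 attack on an alkyl halide by an aryloxide. The anion is the substrate, and its other partner is the allyl bromide. In the substrate, O9 carries the negative formal charge and sits on ring carbon C5, with a cyano group on the neighbouring ring carbon. A second ring with three methoxy groups stands at the other end of the carbon-carbon double bond. In the allyl bromide, C8 is a methylene carbon bonded to a vinyl group and to Br6. O9-C8 forms, C8-Br6 breaks, and Br6 leaves as bromide.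

The forecaster pictured O9 attacking C8 from the rear and expelling bromide. The forecaster reasoned that the cyano group would pull charge from O9 and that the framework beyond it would spread that charge further. It expected a weaker and softer oxygen nucleophile and so a raised barrier. The vinyl group beside C8 should act the other way and lower the barrier relative to a saturated primary bromide. The forecaster weighed these two effects against each other and guessed one figure for the barrier. For the transition state it expected a stretched carbon-bromine bond. The oxygen-carbon distance should stand clearly beyond its final bond length for a delocalised oxygen nucleophile in an anionic displacement.

Now the calculation. Both energies and geometries come from OrbMol v2, a neural network potential. Barriers start from the two partners' complex, as gas-phase electronic energy, where nothing else is named. The computation returns a barrier of 12.9 kcal/mol. The blind guess of 12.0 kcal/mol for the barrier turned out 0.9 kcal/mol too low. The path was traced from one starting conformer.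

Next, the saddle point itself. At the centre of the displacement the computed structure shows O9-C8-Br6 at 169° at the saddle. GFN2-xTB yielded the Wiberg bond orders and the charges. The bonds at the reacting atoms come out with C8-Br6 with a bond order of 0.49 at the saddle point, O9-C8 with a bond order of 0.27 and C5-O9 with a bond order of 1.38. As for the two partners, the substrate has given up charge at the transition state, and the allyl bromide has taken up charge at the transition state.

Last, the two distances. For the carbon-bromine bond the computation shows C8-Br6 of length 1.97 Å in the path's first minimum and C8-Br6 at 2.44 Å at the saddle point. The forecast of 2.38 Å for C8-Br6 was 0.06 Å too short. For the oxygen-carbon bond the computed pair is O9-C8 at 1.43 Å at the path's end and O9-C8 at 2.11 Å at the saddle. The forecast of 2.02 Å for O9-C8 proved 0.09 Å too short. The potential approximates ωB97M-V in def2-TZVPD.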